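Exam question: follow the step `Fc1cccc(-c2ccc3[c:2]([C:1](=[O:7])[O-:8])[n:4][o:5][c:9]3c2)c1>>[O:7]=[C:1]=[O:8].Fc1cccc(-c2ccc([C:2]#[N:4])[c:9]([O-:5])c2)c1` along its path, and state where its transition state lies, how high its barrier is and how its two breaking bonds relate to each other.

The answer starts at C2. This carbon belongs to a five-membered ring made up of C2, N4, O5, C9 and one further carbon. C9 and that further carbon are shared with a benzene ring, and a fluorophenyl group sits on the benzene ring. Outside the five-membered ring, C2 carries the carboxylate group through C1, with O7 and O8 on C1 and the formal negative charge on O8. Within the ring, C2 is joined to N4, N4 to O5, and O5 to C9.

Two bonds break as drawn: C1-C2, outside the ring, and N4-O5, inside it. The bond C2-N4 lies between them. C1 is bonded only to C2 and its two oxygens, so breaking C1-C2 frees a neutral molecule of three atoms, in which O8-C1 rises to a double bond. Breaking N4-O5 opens the five-membered ring. C2 and N4 end up as the cyano group on the benzene ring, and O5, still bonded to C9, carries the formal negative charge.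

The step drawn here, read from left to right, is a Kemp decarboxylation, in which a 1,2-benzisoxazole-3-carboxylate loses carbon dioxide as the N-O bond breaks, drawn as one step.

In what follows, unless something else is named, an energy here is an electronic energy at B3LYP-D3(BJ)/ma-def2-SVP (with p functions on hydrogen) in a conductor-like polarizable continuum model of acetonitrile and a barrier is counted from the minimum at the reactant end of the path; the geometries were optimised in that medium too. Here bond orders are Wiberg bond orders in the IAO basis.

The bonds to watch are C1-C2 and N4-O5: once 3% of the stretch of the path in which the bonds change lies behind, the electronic energy at B3LYP-D3(BJ)/ma-def2-SVP (with p functions on hydrogen) in a conductor-like polarizable continuum model of acetonitrile has come to 4.2 kcal/mol above the minimum at the reactant end of the path; C1-C2 measures 1.56 Å (bond order 0.87), N4-O5 measures 1.48 Å (0.97).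

Where does the transition state lie? The transition state is reached at 56% of the stretch of the path in which the bonds change. The calculation places it at a barrier of 20.6 kcal/mol in electronic energy above the minimum at the reactant end of the path at B3LYP-D3(BJ)/ma-def2-SVP (with p functions on hydrogen) in a conductor-like polarizable continuum model of acetonitrile. The same transition state stands at a barrier of 28.2 kcal/mol in electronic energy above the minimum at the reactant end of the path at ωB97M-V/def2-TZVP//B3LYP-D3(BJ)/ma-def2-SVP (with p functions on hydrogen) in a conductor-like polarizable continuum model of acetonitrile.

How far have the two bonds changed at that point? The two breaking bonds have made 56% of their change in bond order at the transition state, on average: by that measure (under 40% early, over 60% late) it is central; where it lies on the way, in per cent of the stretch, is another measure.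

Do C1-C2 and N4-O5 change together or one after the other? Along the path C1-C2 lags behind N4-O5. Taken bond by bond, N4-O5 is half changed at 43% of the stretch of the path in which the bonds change, and C1-C2 is half changed at 59% of that stretch. The path runs in one stage.

Turn again to C1-C2 and N4-O5: once 100% of the stretch of the path in which the bonds change lies behind, the electronic energy at B3LYP-D3(BJ)/ma-def2-SVP (with p functions on hydrogen) in a conductor-like polarizable continuum model of acetonitrile has come to 4.5 kcal/mol above the minimum at the reactant end of the path; C1-C2 measures 2.28 Å (bond order 0.07), N4-O5 measures 2.52 Å (0.04).

The path goes on beyond the point at 100% of that stretch: the energy there is still 27.6 kcal/mol above the minimum at the product end of the path. The step as a whole comes with a -23.1 kcal/mol reaction energy in electronic energy between the minima at the two ends of the path at B3LYP-D3(BJ)/ma-def2-SVP (with p functions on hydrogen) in a conductor-like polarizable continuum model of acetonitrile.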